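`[CH:2]#[N+:3][O-:9].O=C1C=CC(=O)N1C[CH:6]=[CH2:5]`

Question: what happens to the barrier when a nitrile oxide adds to the allyl arm of a maleimide and the hydrogen on C2 of the dipole is replaced by bromine?

The hydrogen member starts from `[CH:2]#[N+:3][O-:9]` and the bromo member from `[O-:9][N+:3]#[C:2]Br`; both meet the same partner, `[CH2:5]=[CH:6]CN1C(=O)C=CC1=O`. The group that varies sits directly on C2, an atom that gains a bond in this step. The dipole runs from C2 through N3 to O9, and its two ends are C2 and O9. On the partner, C5 is the terminal methylene of the alkene and C6 is the inner alkene carbon, which carries the methylene bound to the imide nitrogen. Two bonds form, C2-C5 and O9-C6, while C5-C6 drops to a single bond and C2-N3 drops from a triple to a double bond. The reacting atoms form a ring of five atoms at the transition state.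

The forecaster reasoned that the parent dipole would bend readily toward the shape needed at the transition state. It expected bromine to place a large atom right at the carbon that must approach C5. The forecaster also reasoned, mistakenly, that bromine would stabilise the linear dipole relative to the bent form and so would raise the distortion cost; a halogen on carbon in fact makes a nitrile oxide easier to bend. The forecaster judged that the lowering of the empty orbital by bromine would buy too little interaction to offset these supposed costs. The forecaster concluded that the hydrogen member would have the lower barrier and that the bromo member would lie above it by a clear margin.

Barriers are counted from the separated molecules; unless something else is named they are given in electronic energy, in the gas phase, at ωB97M-V/def2-TZVP//B3LYP-D3(BJ)/def2-SVP. The blind forecast that the hydrogen member would have the lower barrier does not hold: the barrier in electronic energy above the separated molecules at ωB97M-V/def2-TZVP//B3LYP-D3(BJ)/def2-SVP in the gas phase for the bromo member, 8.1 kcal/mol, is lower than that for the hydrogen member, 12.4 kcal/mol. On the size of the gap, the blind forecast of 2.0 kcal/mol for the gap by which the hydrogen member would lie below the other, both barriers taken in electronic energy above the separated molecules at ωB97M-V/def2-TZVP//B3LYP-D3(BJ)/def2-SVP in the gas phase, came out 6.3 kcal/mol too large. Written as a difference between the two members, the barrier in electronic energy above the separated molecules at ωB97M-V/def2-TZVP//B3LYP-D3(BJ)/def2-SVP in the gas phase of the bromo member lies 4.3 kcal/mol below that of the hydrogen member.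

At the transition states, the question turns to C2-C5, where the change was made, and then to O9-C6 at the other end of the dipole. By bond order is meant the Wiberg bond order in the IAO basis, by charge the IAO charge, at B3LYP-D3(BJ)/def2-SVP. The two members are about the same in the mean share of their change in bond order that the two forming bonds have made, the charge on C2, the charge on O9, the charge on C5, the charge on C6 and the synchronicity, all at the transition state. On the position of the saddle point along the path, the transition state is early in both members.

The step ends in the ring products, `O=C1C=CC(=O)N1C[C@H]1CC=NO1` for the hydrogen member and `O=C1C=CC(=O)N1C[C@@H]1CC(Br)=NO1` for the bromo member. For these two end points, the reaction energy in electronic energy between the separate, relaxed molecules of the two sides at ωB97M-V/def2-TZVP//B3LYP-D3(BJ)/def2-SVP in the gas phase for the bromo member, -60.9 kcal/mol, is lower than that for the hydrogen member, -51.8 kcal/mol.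

Finally, the method of the optimised structures gives barriers of its own: the barrier in electronic energy above the separated molecules at B3LYP-D3(BJ)/def2-SVP in the gas phase for the bromo member, 2.5 kcal/mol, is lower than that for the hydrogen member, 7.1 kcal/mol.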